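`CS[C:8]1=[C:7](C)[C@@H:4]2[CH:6]=[C:5](C)[C@H:1]1[O:9][C:3]2=O>>CS[c:8]1[cH:1][c:5](C)[cH:6][cH:4][c:7]1C.O=[C:3]=[O:9]`

`CS[C:8]1=[C:7](C)[C@@H:4]2[C:3](=O)[O:9][C@H:1]1[C:5](C(F)(F)F)=[CH:6]2>>O=[C:3]=[O:9].CS[c:8]1[cH:1][c:5](C(F)(F)F)[cH:6][cH:4][c:7]1C`

The two reactions shown share their class: either one, taken from left to right as drawn, is a retro-Diels-Alder loss of carbon dioxide from the bicyclic adduct of a 2-pyrone and an alkyne.

One group separates the two structures: C5 bears a methyl group in the methyl member and a trifluoromethyl group in the trifluoromethyl member. On the left-hand side of each reaction stands a single bicyclic molecule. Its bridgehead atoms are C1 and C4, and three two-atom bridges join them: C8 and C7, double-bonded to each other; C5 and C6, likewise double-bonded; and the lactone bridge of O9 and the carbonyl carbon C3. On the right-hand side stand two separate molecules: carbon dioxide and a substituted benzene whose six ring atoms are C1, C5, C6, C4, C7 and C8. Two bonds of the left-hand side are gone: C4-C3 and C1-O9 break. No bond on the right-hand side joins atoms that were unconnected on the left-hand side. In carbon dioxide, O9-C3 rises to a double bond. Within the ring, C4-C6, C4-C7, C5-C1 and C1-C8, drawn single on the left-hand side, gain double-bond character, and C6-C5 and C7-C8, drawn double there, become bonds of the benzene ring. The changed group sits on C5 on both sides. C5 is itself an atom of two of these ring bonds, C5-C1 and C6-C5, and it stands next to C1, which holds the breaking bond C1-O9. C6 lies between C5 and C4, the atom of the breaking bond C4-C3.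

Neither the level nor the medium changes: each number is a reaction energy at B3LYP-D3(BJ)/def2-SVP in the gas phase; one definition serves both members: right-hand side less left-hand side, taken between the separate, relaxed molecules of the two sides; reactants and products keep the structures optimised at B3LYP-D3(BJ)/def2-SVP, where their harmonic frequencies are computed as well; lower means further towards the negative; at 1.0 kcal/mol or less apart, two reaction energies are too close to call; in the zero-point-corrected energy each molecule's electronic energy is raised by the zero-point energy of its harmonic vibrations.

For the reaction energy in electronic energy the calculation returns -42.4 kcal/mol for the methyl member and -44.9 kcal/mol for the trifluoromethyl member: the trifluoromethyl member is lower in reaction energy by 2.5 kcal/mol.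

In the zero-point-corrected energy the methyl member shows a reaction energy of -44.8 kcal/mol, the trifluoromethyl member one of -47.2 kcal/mol, so that the trifluoromethyl member lies 2.4 kcal/mol lower.

The difference, the trifluoromethyl member's reaction energy less the methyl member's, is itself a reaction energy: that of a formal exchange, the trifluoromethyl member's reaction run forwards and the methyl member's run backwards.

The shifts from electronic energy to the zero-point-corrected energy are -2.4 kcal/mol (the methyl member) and -2.3 kcal/mol (the trifluoromethyl member); the difference reads -2.5 kcal/mol in electronic energy and -2.4 kcal/mol in the zero-point-corrected energy and so changes by 0.1 kcal/mol.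

From 247 reactions of this class 329 pairs were formed and counted: a pair's difference changes by a median of 0.1 kcal/mol, against 1.8 kcal/mol for a reaction energy alone, both as sizes; in eight pairs out of ten the change is 0.2 kcal/mol or less; a lower member is named in electronic energy in 250 pairs; in the zero-point-corrected energy that member stays lower in 243, gives way in none, and the call is too close in 7; the pairs counted for the class include this pair.

For a pair of the class that was not counted, carry the difference in electronic energy over unchanged; eight times out of ten the difference in the zero-point-corrected energy lies within 0.2 kcal/mol of that; in 243 of the 250 ranked pairs the lower member stays the same; one reaction energy alone shifts by 1.8 kcal/mol in the median, at least double the 0.1 kcal/mol of a difference; what is measured is the change of the kind of energy, not the error of the harmonic treatment.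

This pair: a change of 0.1 kcal/mol in the difference, within the 0.2 kcal/mol that covers eight pairs in ten; in electronic energy as in the zero-point-corrected energy, the lower reaction energy belongs to the trifluoromethyl member.

How often such an estimate holds was counted on some computed cases of the class; for further cases it may hold less often.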